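What happens to the atoms in this step, and how large is the gap between its two reaction energies?

Start with the groups on and beside the reacting atoms in `N#C[C:9]1=[C:11](C#N)[C@@H:8]2[CH:7]=[CH:1][C@@:6]1(Cl)[CH2:5][CH2:4]2>>N#C[c:9]1[c:6](Cl)[cH:1][cH:7][cH:8][c:11]1C#N.[CH2:4]=[CH2:5]`: C6 carries a chlorine, C8 carries a hydrogen, C4 and C5 are methylene carbons, and C9 and C11, next to C6 and C8, each carry a cyano group. As drawn, from left to right, this step is a retro-Diels-Alder loss of an alkene from a bicyclooctadiene to an arene.

The left side is one molecule, a bicyclic diene with C6 and C8 as its two bridgeheads. Three two-carbon bridges join them. The bridges C11-C9 and C1-C7 are drawn double, and the bridge C4-C5 is drawn single. The right side is two molecules. One is ethene, made of C4 and C5 with their hydrogens. The other is a benzene ring of C6, C1, C7, C8, C11 and C9, with the chlorine and the two cyano groups on three neighbouring ring atoms.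

Two bonds break: C6-C5 and C8-C4. The right side holds no bond between atoms that were unbonded on the left. C4-C5 rises to a double bond. C1-C7 and C11-C9, double on the left, and C6-C1, C6-C9, C7-C8 and C8-C11, single on the left, are ring bonds of the arene on the right.

The two reaction energies told here are taken between the separate, relaxed molecules of the two sides, as the product side's energy less the reactant side's; the level is B3LYP-D3(BJ)/def2-SVP in the gas phase, for geometries and harmonic frequencies too; the class is one in which one molecule becomes two; free energies are for ideal gases at 298.15 K, each species at 1 atm. This step's reaction energy is 2.7 kcal/mol in electronic energy and -13.8 kcal/mol in free energy: a correction of -16.5 kcal/mol. One molecule ends as two, so vibration has turned into free motion: the entropy term alone comes to -13.6 kcal/mol; beside the entropy term stands -2.9 kcal/mol of zero-point energy and thermal enthalpy. For the 8,144 computed steps of whatever class in which one molecule becomes two, the largest with 24 non-hydrogen atoms, the median of the corrections is -15.1 kcal/mol and four in five fall between -17.1 kcal/mol and -13.3 kcal/mol; a step of an unknown class can go by this: take 15.1 kcal/mol off its electronic reaction energy, give or take 2.0 kcal/mol. That margin comes from the steps counted, most of which lose a small molecule, and does not hold for every class: many steps that split a molecule take off about 18 kcal/mol. Set apart as this class, 149 counted steps show a median correction of -16.5 kcal/mol, with -17.0 kcal/mol to -15.8 kcal/mol for four in five; this step lies inside that range. With the class known, take 16.5 kcal/mol off a further step's electronic reaction energy to get the one in free energy, with a margin of 0.7 kcal/mol, that range's farthest reach from its median; the two margins come from how far the corrections scatter; the error of the level itself is in neither. This step by the coarser rule: -12.4 kcal/mol, against -13.8 kcal/mol from the calculation, a gap of 1.4 kcal/mol, inside that rule's margin of 2.0 kcal/mol. With the class's median, 2.7 kcal/mol less 16.5 kcal/mol, the estimate for this step, -13.8 kcal/mol, meets the computed value to the tenth; on this step the class's rule is the closer of the two.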